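The bonds to be made and broken can be read off `COC(=O)[C@]1(OC(C)=O)C[C@@H:6]2[CH:2]=[N:3][C@@:5]1(C)[N:1]=[N:9]2>>COC(=O)[C@]1(OC(C)=O)C[CH:6]=[CH:2][N:3]=[C:5]1C.[N:9]#[N:1]`: C5-N1 and N9-C6 break, and no new bond forms between atoms that were apart in the reactant. As drawn, from left to right, this step is a retro-Diels-Alder loss of dinitrogen from the bicyclic adduct of an azine and an alkene. The reactant `COC(=O)[C@]1(OC(C)=O)C[C@@H:6]2[CH:2]=[N:3][C@@:5]1(C)[N:1]=[N:9]2` is a bicyclic molecule whose two bridgeheads, C5 and C6, are joined by three bridges of two atoms each. One bridge is the azo unit, N1 and N9 held by a double bond, with N1 on C5 and N9 on C6. The second is the imine unit, with N3 on C5 and C2 on C6, the two double-bonded to each other; C2 carries one hydrogen. The third is a carbon bridge: a methylene group on C6 and, on C5, a quaternary carbon that bears the methyl ester group and the acetoxy group. Bridgehead C5 also carries a methyl group, and bridgehead C6 carries one hydrogen. N1 and N9 leave as dinitrogen `[N:9]#[N:1]`, in which N1-N9 rises to a triple bond. The other product, `COC(=O)[C@]1(OC(C)=O)C[CH:6]=[CH:2][N:3]=[C:5]1C`, is a six-membered ring with N3 as its one nitrogen atom: C5-N3 rises to a double bond, C6-C2 rises to a double bond and C2-N3 drops to a single bond. C5 now bears the methyl group beside its double bond to N3, and C6 and C2 bear one hydrogen each. Counted from the reactant at its lowest located minimum: electronic energies, gas phase, geometries from B3LYP-D3(BJ)/def2-SVP throughout. At B3LYP-D3(BJ)/def2-SVP this step's barrier is 6.3 kcal/mol, at ωB97M-V/def2-TZVP 9.8 kcal/mol: a move by +3.5 kcal/mol. Among the 376 steps of its class computed alike the median move is +3.3 kcal/mol; between +2.8 kcal/mol and +3.8 kcal/mol lie eight of ten: this step lies inside that span. For a next step computed alike expect the barrier at ωB97M-V/def2-TZVP within 0.5 kcal/mol of its barrier at B3LYP-D3(BJ)/def2-SVP plus the class's median: it held in eight of ten or more of these steps. Taken as it is, this step's barrier at B3LYP-D3(BJ)/def2-SVP misses the one at ωB97M-V/def2-TZVP by 3.5 kcal/mol; with the median added it reads 9.6 kcal/mol and misses by 0.2 kcal/mol: within the allowance. This step is one of the 376 steps counted.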